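Two bonds have to be made in `N#Cc1ccc([N:3]=[N+:5]=[N-:2])cc1.C[CH:7]=[CH2:8]>>C[C@H:7]1[N:2]=[N:5][N:3](c2ccc(C#N)cc2)[CH2:8]1`: N3-C8 forms between the nitrogen on the aromatic ring and the methylene end of the alkene, and N2-C7 forms between the terminal nitrogen of the azide and the alkene carbon that carries the methyl group. In the same step, C8-C7 drops to a single bond, and N3-N5 drops to a single bond. One partner is an aryl azide, a chain of three nitrogens in the order N3, N5, N2, with a formal positive charge on N5 and a formal negative charge on N2. N3 is joined to a benzene ring, and that ring has a cyano group para to N3. The other partner is propene: C7 carries the methyl group and one hydrogen, and C8 is a methylene end with two hydrogens. In the product, a five-membered ring runs through N3, N5, N2, C7 and C8, with a double bond between N2 and N5 and no formal charge on any nitrogen. C7, now bonded to N2, C8, the methyl group and a hydrogen, is drawn as a stereocentre. A card (the numbers of one class's reactions, counted together) of this reaction's class rests on 33 reactions that we have computed ourselves; each is, as drawn, a 1,3-dipolar cycloaddition of an azide to an alkene; these reactions all pair an azide with a monosubstituted alkene; of each the card counts the path that bonds the substituted carbon of the alkene to the terminal nitrogen of the azide. At ωB97M-V/def2-TZVP//B3LYP-D3(BJ)/def2-SVP in the gas phase, all energies are electronic; a barrier counts from the separated molecules. 18.4 kcal/mol is the card's median barrier, and 16.0 kcal/mol to 23.8 kcal/mol holds eight of ten of its barriers. On its own members, one left out at a time, the card's estimate errs by 2.7 kcal/mol on the mean and stays within two kcal/mol for 45% of them. Estimated from the other members alone, this reaction's barrier is 18.4 kcal/mol. For this reaction the calculation gives a barrier of 19.6 kcal/mol. Among the card's barriers this one lies inside the span that holds eight of ten. By 1.2 kcal/mol the estimate is too low: a miss smaller than the card's mean error, 2.7 kcal/mol. At the saddle point, N3-C8: between 2.03 Å and 2.17 Å in eight of ten of the card's reactions, 2.11 Å by the card's estimate, 2.19 Å in the calculation; N2-C7: between 2.13 Å and 2.25 Å in eight of ten of the card's reactions, 2.20 Å by the card's estimate, 2.12 Å in the calculation. Which of the two forming bonds is the longer, the estimate has wrong: it says N2-C7, the calculation N3-C8.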